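Question: for the step `Clc1cccc(S[C:8]([O:5][CH2:2][CH:6]=[CH2:9])=[S:3])c1>>Clc1cccc(S[C:8](=[O:5])[S:3][CH2:9][CH:6]=[CH2:2])c1`, what changes between the two sides, and where does this step stand in its class?

In `[CH2:9]=[CH:6][CH2:2][O:5][C:8](=[S:3])Sc1cccc(Cl)c1`, C8 carries three partners: S3 by a double bond, O5 by a single bond, and an unlabelled sulfur atom that links it to a benzene ring with a chlorine meta to that sulfur. O5 bears the allyl group through its methylene carbon C2, with C6 next along the chain and C9 as the terminal methylene of the double bond C6-C9. Both allyl ends, C2 and C9, carry two hydrogens and no further substituent, and C6 carries one hydrogen.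

The step drawn here, read from left to right, is a [3,3] rearrangement of an O-allylic thiono compound to the S-allylic thiolo compound, drawn as one step.

The product `[CH2:2]=[CH:6][CH2:9][S:3][C:8](=[O:5])Sc1cccc(Cl)c1` is a carbonyl compound with two sulfur atoms on C8, and the allyl group stands on S3, with C2 as its terminal methylene. The new bond on the product side is S3-C9, and the bond that is gone is O5-C2. At the central carbon, C8-O5 rises to a double bond and S3-C8 drops to a single bond. In the allyl chain, C2-C6 rises to a double bond and C6-C9 drops to a single bond.

The comparison is of electronic energies in the gas phase; the two levels differ in how the energy is computed, not in the structures: the geometries are those of B3LYP-D3(BJ)/def2-SVP; each reaction energy is taken between the reactant and the product, each at its lowest located minimum. For this step the calculation gives a reaction energy of -12.3 kcal/mol at B3LYP-D3(BJ)/def2-SVP and of -13.4 kcal/mol at ωB97M-V/def2-TZVP, a shift of -1.1 kcal/mol. For this class (344 counted steps), shifts run from -1.9 kcal/mol to -0.8 kcal/mol in eight cases of ten, with a median of -1.3 kcal/mol; this step is among those counted and lies inside that span. Given a further step of the class, take 1.3 kcal/mol off the value at B3LYP-D3(BJ)/def2-SVP, and the result estimates that step's reaction energy at ωB97M-V/def2-TZVP; 0.6 kcal/mol is the margin, as far as that span reaches from the median; what the margin covers is the shift's spread among the counted steps, not the error of either level. On this step: -12.3 kcal/mol less 1.3 kcal/mol gives -13.6 kcal/mol; the value computed at ωB97M-V/def2-TZVP is -13.4 kcal/mol, 0.2 kcal/mol away, inside the margin.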